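The forecaster's opening thought on the two structures was that their carbonyl carbons and their substituted carbons would be electronically very different, and that a symmetric four-center approach should give way to a strongly asynchronous one.

As drawn, from left to right, this step is a [2+2] cycloaddition of two ketenes to a cyclobutane-1,3-dione.

Partner A is `C[C:7](=[C:4]=O)C(C)C`, which bears C4 and C7, and partner B is `CO[C:6](C)=[C:3]=O`, which bears C3 and C6. Read off the drawing, C7 carries a methyl and an isopropyl group, while C6 carries a methyl and a methoxy group. C4 and C3 are the carbonyl carbons of their ketene units. The new bonds are C7-C3 and C4-C6, each joining the carbonyl carbon of one partner to the substituted carbon of the other. Both C6 and C7 are quaternary centers in the product.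

The forecaster mistakenly reasoned that the oxygen lone pair of the methoxy group would push density onto C6 and make it the best nucleophilic carbon present, though that lone pair in fact pushes π density toward the far carbon of the double bond, C3. It reasoned that C4 would be the most electrophilic center present. The forecaster concluded that C4-C6 should lead and should be well advanced at the transition state. It expected C7-C3 to trail and to close later, as the charge on C7 swung onto C3. The forecaster expected a short C4-C6 contact at the transition state and a clearly longer C7-C3 contact. The forecaster argued that the two quaternary centers and the cost of bending two linear cumulenes should raise the barrier. It reasoned that the donor methoxy group should partly compensate. The forecaster judged the balance of these effects and named one figure for the barrier from the separated ketenes. The forecaster judged that the transition state should be central because one bond would be partly made and the other barely engaged.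

The geometry of the saddle point comes first. The optimised structure has C7-C3 measuring 1.92 Å at the transition state. The forecast of 2.70 Å for C7-C3 was 0.78 Å too long. In the same structure stands C4-C6 measuring 2.87 Å. The forecast of 1.95 Å for C4-C6 was 0.92 Å too short. The path ends with C7-C3 measuring 1.55 Å at the product end of the path and C4-C6 measuring 1.57 Å.

Lengths are one measure of a bond; electronic structure offers another. The charges are IAO charges and the bond orders are of Wiberg's kind, in the IAO basis, at B3LYP-D3(BJ)/def2-SVP. How far have the bonds come at the saddle point? The calculation assigns a bond order of 0.47 for C7-C3 at the transition state and a bond order of 0.04 for C4-C6. The bonds inside the two ketene units carry a bond order of 1.35 for C7-C4 and a bond order of 1.54 for C6-C3. Expressed as progress, C7-C3 has covered 51% of the way to its product bond order, and C4-C6 has covered 5% of the way to its product bond order. The two forming bonds have made 28% of their change in bond order on average. Along the path the bonds change in one stage, and along the path C4-C6 lags behind C7-C3. The blind forecast that the transition state would be central does not hold: this is an early transition state.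

Charge also moves between the two molecules on the way to this point. Between the partners, partner A has given up 0.35 e of charge at the transition state, and partner B has taken up 0.35 e of charge at the transition state. On the C7-C3 contact, the path starts with C7 with a charge of -0.19 e at the reactant end of the path and reaches C7 with a charge of -0.11 e at the transition state. The other atom of that contact starts with C3 with a charge of 0.38 e at the reactant end of the path and arrives at C3 with a charge of 0.24 e at the transition state.

What remains is the energy of the step. Energies are given in electronic energy at ωB97M-V/def2-TZVP//B3LYP-D3(BJ)/def2-SVP in the gas phase, unless something else is named, and a barrier is counted from the separated molecules. Each molecule pays a price to reach its saddle-point geometry. The electronic distortion energy of partner A at B3LYP-D3(BJ)/def2-SVP in the gas phase, 9.0 kcal/mol, is smaller than that of partner B, 22.3 kcal/mol. The 9.0 kcal/mol of electronic energy to distort partner A, the 22.3 kcal/mol of electronic energy to distort partner B and the electronic interaction energy of -25.6 kcal/mol between them add up to the barrier of 5.7 kcal/mol in electronic energy above the separated molecules at B3LYP-D3(BJ)/def2-SVP in the gas phase. Over the whole step, the calculation has a reaction energy in electronic energy between the separate, relaxed molecules of the two sides at ωB97M-V/def2-TZVP//B3LYP-D3(BJ)/def2-SVP in the gas phase that comes to -38.0 kcal/mol. Finally, the computed profile assigns the step a barrier in electronic energy above the separated molecules at ωB97M-V/def2-TZVP//B3LYP-D3(BJ)/def2-SVP in the gas phase that comes to 10.4 kcal/mol. The blind forecast of 27.0 kcal/mol for the barrier in electronic energy above the separated molecules at ωB97M-V/def2-TZVP//B3LYP-D3(BJ)/def2-SVP in the gas phase was 16.6 kcal/mol too high.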